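Groups at the ring junction set the terms of this discussion, and the account opens with `Fc1cc[cH:1][c:3](-[c:9]2[n:4]([CH2:7]c3cccnc3)nn[n:5]2)[c:2]1[C:8](F)(F)F`, case A, where a benzene ring bearing a fluorine atom is joined at C3 to C9 of a tetrazole whose substituent ends in a pyridine ring. Next to the axis of case A, N5 is bare, N4 bears a methylene carbon, C1 bears a hydrogen and C2 bears a trifluoromethyl group. Going through the plane brings N4 of case A past C1 and N5 past C2. Both geometries and energies were obtained with a neural network potential named OrbMol v2. The next molecule is `Cc1c(C(=O)NCCO)[c:15]([CH2:11]O)[n:14](-[c:13]2[c:10]3sc(Cc4cccc(C(F)(F)F)c4)cc3cc[cH:16]2)[n:12]1`, case B, a pyrazole bonded through N14 to C13 on the benzene ring of a benzothiophene, with an amide chain ending in a hydroxy group at the far side of the pyrazole. Next to the axis of case B, C15 bears a methylene carbon, N12 is bare, C10 belongs to a fused ring and C16 bears a hydrogen. In the flat form of case B C15 lines up with C16, and N12 with C10. The last is `COc1cc[c:25]([OH:18])[c:23](-[c:21]2[n:19]([CH2:20]c3ccccc3)c(=S)[nH][n:24]2)[cH:22]1`, case C, a phenol ring with a methoxy group, joined at C23 to C21 of a triazole that carries a thione sulfur. Next to the axis of case C, C22 bears a hydrogen, C25 bears a hydroxy group, N24 is bare and N19 bears a methylene carbon. At the top of the barrier C25 of case C faces N24 and C22 faces N19. In each the step is the passage of two linked aromatic rings through a common plane. Across a tetrazole, a pyrazole and a triazole, each held against a benzene ring, how do the barriers rank? Barriers start from the starting minimum, in gas-phase electronic energy. The calculation finds a 13.1 kcal/mol barrier for case A and a climb of 7.6 kcal/mol to the saddle point for case B. The same search finds a saddle point 1.7 kcal/mol above the start for case C. One starting conformer of each molecule was followed. Along the path of the tetrazole system the geometry can be followed in stages. The twist about C9-C3 of case A reads 1° at the top of the barrier, against about 65° in the starting form and about 80° in the final form. C2-C8 of case A turns as well on the way. Where N4 of case A passes C1, H7···H1 closes to 1.95 Å at the top of the barrier. The step of case A ends 1.0 kcal/mol above its start. The benzothiophene system passes through the same stages with a pyrazole on the axis and a nitrogen atom at the hinge. The twist about N14-C13 of case B moves from about 45° through 11° at the top of the barrier to about 55°. At the top of the barrier, where C15 of case B meets C16, H11···H16 is down to 1.73 Å. Counted from the start, the final form of case B is 1.3 kcal/mol higher. The phenol system completes the set. The twist about C23-C21 of case C moves from about 35° through 2° at the top of the barrier to about 40°. A turn about N19-C20 of case C comes with the motion. Where C25 of case C passes N24, the nearest approach is H18···N24 at 1.76 Å. The end of case C lies at 0.2 kcal/mol against the start, which counts as level. The barriers rise in the order case C, case B, case A. That sequence runs across rings with different neighbours at the junction and different atoms at the hinge, carbon in cases A and C, nitrogen in case B. These are different molecules, so a gap in barrier need not come from the axis alone. A word on the origin of these energies belongs here. The potential imitates ωB97M-V/def2-TZVPD. A word on the paths ends the account. Each molecule has a single computed transition state here, and more may exist.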